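`c1cc(-c2ncco2)c[c:6]([N+:3]#[C-:8])c1`

Two bonds to track, C6-C8 and C6-N3, in `c1cc(-c2ncco2)c[c:6]([N+:3]#[C-:8])c1>>c1cc(-c2ncco2)c[c:6]([C:8]#[N:3])c1`. As drawn, from left to right, this step is a rearrangement of an isocyanide to a nitrile. C6-C8 is the new bond on the product side, and C6-N3 is gone from it. The reactant, `[C-:8]#[N+:3][c:6]1cccc(-c2ncco2)c1`, is a benzene ring with two substituents, with one ring carbon standing between the two carbons that bear them. One substituent is a five-membered ring of three carbons, one nitrogen and one oxygen, linked to the benzene ring through the carbon that lies between its nitrogen and its oxygen. The other is the isocyano group on C6. C6 carries no hydrogen, and each of its two ring neighbours carries one. In this group C6 is bonded to N3, which carries a formal positive charge, and a triple bond joins N3 to C8, the end atom, which carries a formal negative charge. The product, `[N:3]#[C:8][c:6]1cccc(-c2ncco2)c1`, is the nitrile. Here C6 bears C8, a triple bond joins C8 to N3, N3 is the end atom, and neither C8 nor N3 carries a formal charge. One set of geometries, optimised at B3LYP-D3(BJ)/def2-SVP, serves both levels; a reaction energy is the difference between the reactant and the product, each at its lowest located minimum; the comparison is of electronic energies in the gas phase. This step's reaction energy reads -19.2 kcal/mol at B3LYP-D3(BJ)/def2-SVP and -19.7 kcal/mol at ωB97M-V/def2-TZVP; the shift is -0.5 kcal/mol. Among the 192 steps counted for this class, the shift has a median of -0.5 kcal/mol, eight of ten from -0.6 kcal/mol to -0.3 kcal/mol; this step, one of those counted, lies inside that span. For a further step of this class, the estimate of the reaction energy at ωB97M-V/def2-TZVP is the value at B3LYP-D3(BJ)/def2-SVP less 0.5 kcal/mol, with a margin of 0.2 kcal/mol, as far as that span reaches from the median; the margin is on the shift between the two levels alone, not on how accurate either level is. On this step -19.2 kcal/mol less 0.5 kcal/mol gives -19.7 kcal/mol, which is the value computed at ωB97M-V/def2-TZVP to the tenth.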